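Notes to self on `C=C1O[C:8]2(O)[CH2:4][C:6]12[OH:3]>>C=C1O[C:8](O)([OH:3])[C:6]1=[CH2:4]`. Start with what is drawn. In the reactant `C=C1O[C:8]2(O)[CH2:4][C:6]12[OH:3]`, C8, C4 and C6 make a three-membered ring, and the C8-C6 edge is shared with a four-membered ring that also holds the ring oxygen and a carbon bearing an exocyclic methylene group. C8 carries that ring oxygen and a hydroxyl group. C6 carries the hydroxyl oxygen O3 and is the neighbour of the methylene-bearing ring carbon. C4 is a plain methylene. In the product `C=C1O[C:8](O)([OH:3])[C:6]1=[CH2:4]` the three-membered ring is gone while the four-membered ring is still there.

The bookkeeping goes like this. C8-C4 breaks. C6-O3 breaks. C8-O3 forms, so O3 moves from one carbon to its neighbour. C6-C4 rises to a double bond, which leaves C4 as a second exocyclic methylene. The reacting atoms C8, C4, C6 and O3 form a ring of four atoms at the transition state.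

Now the blind reading from the structures alone. The forecaster reasoned that the two oxygens on C8 would let that carbon carry positive character as the small ring opens. It thought that O3 would then lean across to C8 while still attached to C6. The new carbon-oxygen bond was therefore expected to grow before the old one lets go. The forecaster pictured two phases through a single transition state: ring opening with the oxygen starting to bridge should come in one phase, and release of O3 from C6 with alkene formation should come in the other. The transition state was expected to be central, and O3 was pictured as partly bonded to both carbons there. The forecaster judged that relief from opening the small ring and the support for the cation would offset the cost of moving the oxygen, and it guessed the height of the barrier on those grounds.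

On to the path itself. Conventions for these notes: energies are given in electronic energy at B3LYP-D3(BJ)/def2-SVP in the gas phase, unless something else is named, and a barrier is counted from the minimum at the reactant end of the path; bond orders are Wiberg bond orders in the IAO basis.

What to look at in the middle of the stretch is how O3 sits between its two carbons and what remains between C8 and C4. In the calculation, 50% into the stretch of the path in which the bonds change, the electronic energy at B3LYP-D3(BJ)/def2-SVP in the gas phase stands at 50.1 kcal/mol above the minimum at the reactant end of the path; C8-O3 is 2.30 Å long (bond order 0.11), C8-C4 is 2.47 Å long (0.24), C6-O3 is 1.58 Å long (0.68).

Where is the top? The transition state comes at 57% of the stretch of the path in which the bonds change. Regarding its position, the blind forecast that the transition state would be central holds: judged by how far the bond changes have come, the transition state is central.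

Which bond goes when? For the ring bond against the old oxygen bond, along the path C6-O3 lags behind C8-C4. For the two bonds to O3: the blind forecast that C8-O3 would change before C6-O3 along the path does not hold: along the path C8-O3 lags behind C6-O3. About the shape of the path, the forecast that the path would run in two stages does not hold: along the path the bonds change in one stage.

Next thing to check is the product end, where O3 has to be looked for on C8. There, 99% into the stretch of the path in which the bonds change, the electronic energy at B3LYP-D3(BJ)/def2-SVP in the gas phase stands at 3.4 kcal/mol below the minimum at the reactant end of the path; C8-O3 is 1.57 Å long (bond order 0.83), C8-C4 is 2.61 Å long (0.01), C6-O3 is 2.22 Å long (0.04).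

How high is the climb? The path's own level yields a barrier in electronic energy above the minimum at the reactant end of the path at B3LYP-D3(BJ)/def2-SVP in the gas phase that comes to 52.6 kcal/mol. A single point on the same geometry returns a barrier in electronic energy above the minimum at the reactant end of the path at ωB97M-V/def2-TZVP//B3LYP-D3(BJ)/def2-SVP in the gas phase that comes to 55.0 kcal/mol. The blind forecast of 26.0 kcal/mol for the barrier in electronic energy above the minimum at the reactant end of the path at B3LYP-D3(BJ)/def2-SVP in the gas phase was 26.6 kcal/mol too low.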